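Start with what sits around the reacting atoms in `C[C@@:1]12C[C@@](C)(CO)[C@@H:6]([CH:8]=[N:2]1)[N:7]=[N:3]2`. C1 is a bridgehead carbon that carries a methyl group, and it is also bonded to N2, to N3 and to a ring methylene. C6 is the other bridgehead: it carries a hydrogen and is also bonded to C8, to N7 and to a quaternary ring carbon. That quaternary carbon holds a methyl group and a hydroxymethyl group, and the ring methylene joins it to C1. C8 carries a hydrogen and stands between C6 and N2. N3 and N7 carry no substituent and are doubly bonded to each other. The skeleton is a bicycle of eight ring atoms with three bridges of two atoms each: one of two nitrogens, one of a nitrogen and a carbon, and one of two carbons.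

The reaction as drawn is `C[C@@]1(CO)C[C@:1]2(C)[N:2]=[CH:8][C@H:6]1[N:7]=[N:3]2>>C[C@@]1(CO)C[C:1](C)=[N:2][CH:8]=[CH:6]1.[N:7]#[N:3]`. In one step, C1-N3 and N7-C6 break and the nitrogen bridge leaves as `[N:7]#[N:3]`. In that small molecule, N3-N7 rises to a triple bond. In the same step, C1-N2 rises to a double bond, C6-C8 rises to a double bond, and C8-N2 drops to a single bond. What stays behind is `C[C:1]1=[N:2][CH:8]=[CH:6][C@](C)(CO)C1`, a six-membered ring holding one nitrogen. The methyl group stays on C1, which keeps the ring methylene as its neighbour. C6 and C8 each keep their hydrogen, and N2 sits between C1 and C8 with no substituent. The quaternary carbon keeps its methyl and hydroxymethyl groups and stays bonded to C6 and to the ring methylene. It is the one stereocentre in the product, whereas the reactant also has C1 and C6 as stereocentres.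

This reaction's class has a card, which rests on 40 reactions of our own computing; each is, as drawn, a retro-Diels-Alder loss of dinitrogen from the bicyclic adduct of an azine and an alkene, and has a path that joins its two ends; all of them start from the adduct of a 1,2,4-triazine and a 1,1-disubstituted alkene. The level is ωB97M-V/def2-TZVP//B3LYP-D3(BJ)/def2-SVP in the gas phase, the energies are electronic, and a barrier counts from the minimum at the reactant end of the path. The card's median barrier is 10.2 kcal/mol, and eight of ten of its barriers lie between 9.3 kcal/mol and 11.2 kcal/mol. The card's test on itself: each member is left out in turn and given the median of the others; the mean absolute error is 0.7 kcal/mol, and 100% of the estimates lie within two kcal/mol. Made without this reaction, the estimate is 10.3 kcal/mol. The barrier from the calculation itself is 8.9 kcal/mol. Among the card's barriers this one lies under the lower end of the span that holds eight of ten. The estimate missed by 1.4 kcal/mol, too high; that is larger than the card's mean error of 0.7 kcal/mol. At the saddle point, C1-N3: between 1.80 Å and 1.87 Å in eight of ten of the card's reactions, 1.82 Å by the card's estimate, 1.81 Å in the calculation; N7-C6: between 1.77 Å and 1.84 Å in eight of ten of the card's reactions, 1.82 Å by the card's estimate, 1.82 Å in the calculation. The saddle point is early, judged by how far the bond changes have come.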